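`N#C[CH2:8][NH2:5]`

A: Two bonds carry this step. C8-H8 breaks and N5-H8 forms. The starting structure is `N#CCN`, with labels `N#C[CH2:8][NH2:5]`.

B: C8 and N5 are bonded to each other, so H8 moves between neighbours. What does the drawn product look like?

A: It is `N#C[CH-:8][NH3+:5]`. C8 is left with a formal negative charge and N5, now with three hydrogens, has a formal positive one. The cyano group stays on C8 and is drawn unchanged on both sides.

B: And the saddle point?

A: The reacting atoms C8, H8 and N5 form a ring of three atoms there. The saddle point and the minima on both sides were optimised at B3LYP-D3(BJ)/def2-SVP. The other levels are single points on those structures.

B: Then the open questions are plain. How high is the climb at the level of the geometries? What do the other two levels give for the same climb? Which way does each of them move the number, and by how much?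

A: A convention comes before any energy: what follows is electronic energy at B3LYP-D3(BJ)/def2-SVP in the gas phase wherever nothing else is named, with each barrier counted from the minimum at the reactant end of the path.

B: Good. Start with the level of the geometries.

A: For the transfer of H8 the calculation gives a 69.4 kcal/mol barrier in electronic energy above the minimum at the reactant end of the path at B3LYP-D3(BJ)/def2-SVP in the gas phase.

B: Now the other two, one after another.

A: The calculation gives a 71.6 kcal/mol barrier in electronic energy above the minimum at the reactant end of the path at M06-2X/def2-TZVP//B3LYP-D3(BJ)/def2-SVP in the gas phase.

B: And the third level?

A: There the calculation gives a 71.4 kcal/mol barrier in electronic energy above the minimum at the reactant end of the path at ωB97M-V/def2-TZVP//B3LYP-D3(BJ)/def2-SVP in the gas phase.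

B: What about the energy of the product end against the reactant end?

A: In the same order of levels, the calculation gives a 44.7 kcal/mol reaction energy in electronic energy between the minima at the two ends of the path at B3LYP-D3(BJ)/def2-SVP in the gas phase. Next comes a 45.6 kcal/mol reaction energy in electronic energy between the minima at the two ends of the path at M06-2X/def2-TZVP//B3LYP-D3(BJ)/def2-SVP in the gas phase. The third value is a 45.7 kcal/mol reaction energy in electronic energy between the minima at the two ends of the path at ωB97M-V/def2-TZVP//B3LYP-D3(BJ)/def2-SVP in the gas phase.

B: Back to the barrier, then. How does each single point stand against the level of the geometries?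

A: By the calculation, in electronic energy in the gas phase, the change from B3LYP-D3(BJ)/def2-SVP to M06-2X/def2-TZVP//B3LYP-D3(BJ)/def2-SVP raises the barrier, counted from the minimum at the reactant end of the path, by 2.2 kcal/mol.

B: And the remaining one?

A: By the calculation, in electronic energy in the gas phase, the change from B3LYP-D3(BJ)/def2-SVP to ωB97M-V/def2-TZVP//B3LYP-D3(BJ)/def2-SVP raises the barrier, counted from the minimum at the reactant end of the path, by 2.0 kcal/mol.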